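`COC(=O)[C:4]1=[CH:3][CH:8]=[CH:5][CH2:7][S:2]1>>COC(=O)[C:4](/[CH:3]=[CH:8]\[CH:5]=[CH2:7])=[S:2]`

`COC[C:4]1=[CH:3][CH:8]=[CH:5][CH2:7][S:2]1>>COC[C:4](/[CH:3]=[CH:8]\[CH:5]=[CH2:7])=[S:2]`

The two reactions drawn here belong to one class: read from left to right, each is a six-electron ring opening of a 2H-thiopyran, in which the bond from sulfur to the saturated ring carbon breaks, to an open-chain thiocarbonyl compound with a cis middle double bond.

Both the methoxycarbonyl member and the methoxymethyl member start from the same six-membered ring of five carbons and one sulfur. S2 is bonded to C4 and to the saturated methylene carbon C7, and the ring runs from C4 through C3, C8 and C5 back to C7, with double bonds at C3-C4 and C5-C8. In both reactions the S2-C7 bond breaks and the ring opens; no bond forms between atoms that were unbonded. In the same step, S2-C4, C8-C3 and C7-C5 each rise to a double bond, and C3-C4 and C5-C8 each drop to a single bond. The one group that is changed sits on C4: a methoxycarbonyl group, attached through its carbonyl carbon, in the methoxycarbonyl member, and a methoxymethyl group, attached through its methylene carbon, in the methoxymethyl member. C4 is itself a reacting atom, and it is bonded directly to S2, one end of the bond that breaks. Each product is an open chain running from the thiocarbonyl sulfur S2 through C4, C3, C8 and C5 to the methylene end C7, with the changed group on the thiocarbonyl carbon C4.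

Gaps of 1.0 kcal/mol or less are left uncalled; the level B3LYP-D3(BJ)/def2-SVP and the gas phase hold for every barrier here; the zero of both barriers is the reactant at its lowest located minimum; both kinds of energy rest on the geometries computed at B3LYP-D3(BJ)/def2-SVP, and the harmonic frequencies are computed there too; the free energies are for 298.15 K, each molecule taken as an ideal gas at 1 atm.

In electronic energy the calculation gives 28.5 kcal/mol for the methoxycarbonyl member and 24.2 kcal/mol for the methoxymethyl member; the gap is 4.3 kcal/mol, and the lower barrier is the methoxymethyl member's.

In free energy one finds a barrier of 26.8 kcal/mol for the methoxycarbonyl member and of 22.8 kcal/mol for the methoxymethyl member: the two lie 4.0 kcal/mol apart, and the methoxymethyl member has the lower barrier.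

The change from electronic energy to free energy moves the methoxycarbonyl member's barrier by -1.7 kcal/mol and the methoxymethyl member's by -1.4 kcal/mol; with its sign, as the methoxymethyl member's barrier less the methoxycarbonyl member's, the gap reads -4.3 kcal/mol and then -4.0 kcal/mol: a move of 0.3 kcal/mol.

Taking the counted pairs of the class together, 263 pairs of 242 reactions, the median size of a barrier's move is 1.6 kcal/mol, that of a gap's move 0.2 kcal/mol; 0.7 kcal/mol or less holds for eight of ten gaps; the order that is called in electronic energy, in 160 pairs, stands in free energy in 150, is turned round in none and is too close to call in 10; this pair is among those counted.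

When a further pair of the class is taken up, the gap in electronic energy stands for the gap in free energy, give or take 0.7 kcal/mol in eight cases of ten; a barrier by itself moves by 1.6 kcal/mol in the median, at least twice as far as a gap (0.2 kcal/mol); how true the harmonic treatment is lies outside these numbers.

Here the gap moves by 0.3 kcal/mol and so lies within the 0.7 kcal/mol that eight of ten keep; and the order stands: the lower barrier is the methoxymethyl member's in electronic energy and in free energy.

How often such an estimate holds was counted on some computed cases of the class; for further cases it may hold less often.

With the geometries unchanged, a better level, ωB97M-V/def2-TZVP, gives electronic barriers of 35.8 kcal/mol for the methoxycarbonyl member and 32.0 kcal/mol for the methoxymethyl member.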